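`Clc1ccc([N:4]=[N+:7]=[N-:3])cc1.Br[C:1]#[CH:6]`

Start with the ring of five reacting atoms at the saddle point, which you can name from the labels: N4, N7, N3, C6 and C1. They belong to this step: `Clc1ccc([N:4]=[N+:7]=[N-:3])cc1.Br[C:1]#[CH:6]>>Clc1ccc(-[n:4]2[n:7][n:3][cH:6][c:1]2Br)cc1`. As drawn, from left to right, this step is a 1,3-dipolar cycloaddition of an azide to an alkyne.

What can you read off the structures? N4 carries the benzene ring with the chlorine on it, and N3 is the end nitrogen of the azide chain. On the alkyne, C1 carries the bromine and C6 carries the hydrogen. Which bonds are new? Two, N4-C1 and N3-C6, so in the product the bromine stands on the carbon bonded to N4.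

Now to the calculation. The saddle point and the minima on both sides were optimised at B3LYP-D3(BJ)/def2-SVP, and every other level here is a single point on those structures. What happens to the barrier of this step when you change the level? And how high is it at each one? Unless something else is named, barriers are counted from the separated molecules and given in electronic energy, in the gas phase, at B3LYP-D3(BJ)/def2-SVP.

Keep the basis set and change the functional. In electronic energy in the gas phase, the change from B3LYP-D3(BJ)/def2-SVP to PBE0-D3(BJ)/def2-SVP//B3LYP-D3(BJ)/def2-SVP moves the barrier, counted from the separated molecules, by 0.2 kcal/mol: the two values count as about the same. Now change functional and basis set at once. In electronic energy in the gas phase, the change from B3LYP-D3(BJ)/def2-SVP to ωB97M-V/def2-TZVP//B3LYP-D3(BJ)/def2-SVP raises the barrier, counted from the separated molecules, by 6.0 kcal/mol.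

And the barriers themselves? Your reference value is a 14.1 kcal/mol barrier above the separated molecules, in electronic energy at B3LYP-D3(BJ)/def2-SVP in the gas phase. Next in the same order comes a 14.3 kcal/mol barrier above the separated molecules, in electronic energy at PBE0-D3(BJ)/def2-SVP//B3LYP-D3(BJ)/def2-SVP in the gas phase. Then you have a 20.1 kcal/mol barrier above the separated molecules, in electronic energy at ωB97M-V/def2-TZVP//B3LYP-D3(BJ)/def2-SVP in the gas phase.

What about the two ends of the step? Going from `[N-]=[N+]=Nc1ccc(Cl)cc1` and `C#CBr` to `Clc1ccc(-n2nncc2Br)cc1`, the calculation gives a -72.2 kcal/mol reaction energy between the separate, relaxed molecules of the two sides, in electronic energy at B3LYP-D3(BJ)/def2-SVP in the gas phase. In the same order, you next read a -80.7 kcal/mol reaction energy between the separate, relaxed molecules of the two sides, in electronic energy at PBE0-D3(BJ)/def2-SVP//B3LYP-D3(BJ)/def2-SVP in the gas phase. The list closes with a -73.2 kcal/mol reaction energy between the separate, relaxed molecules of the two sides, in electronic energy at ωB97M-V/def2-TZVP//B3LYP-D3(BJ)/def2-SVP in the gas phase.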